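`C[C:4]1(C)[CH:5]=[CH:2][C:1](C2CC2)=[CH:6][S:7]1`

Start with what you can read off the drawing: two methyl groups sit on C4, the ring carbon bonded to S7, and a cyclopropyl group sits on C1, the neighbour of C6, in this reaction: `C[C:4]1(C)[CH:5]=[CH:2][C:1](C2CC2)=[CH:6][S:7]1>>C[C:4](C)=[CH:5]/[CH:2]=[C:1](/C1CC1)[CH:6]=[S:7]`.

As drawn, from left to right, this step is a six-electron ring opening of a 2H-thiopyran, in which the bond from sulfur to the saturated ring carbon breaks, to an open-chain thiocarbonyl compound with a cis middle double bond.

What is the molecule on the left? It is a six-membered ring of five carbons and one sulfur, closed through S7, which is bonded to C4 and to C6. Its two double bonds are C5-C2 and C1-C6, joined through the single bond C2-C1. And the molecule on the right? It is a chain of six atoms running S7, C6, C1, C2, C5, C4, with the cyclopropyl group as a branch on C1 and the two methyl groups at the chain's end on C4. S7 stands at the other end, bonded to C6 alone. Which bond is gone? S7-C4 is lost, and the ring goes with it. Which bonds are new? Between atoms that were apart on the left, none: each pair joined on the right is already joined on the left. What you must move are the double bonds. S7-C6 rises to a double bond, C4-C5 rises to a double bond, and C2-C1 rises to a double bond. C5-C2 drops to a single bond, and C1-C6 drops to a single bond.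

The geometries come from B3LYP-D3(BJ)/def2-SVP and stay the same at both levels; all energies are electronic energies in the gas phase; reaction energies are differences between the reactant and the product, each at its lowest located minimum. From B3LYP-D3(BJ)/def2-SVP to ωB97M-V/def2-TZVP this step's reaction energy goes from 10.8 kcal/mol to 17.6 kcal/mol; the shift is +6.8 kcal/mol. Over 290 counted steps of this class, the median shift is +5.6 kcal/mol, with eight of ten between +3.8 kcal/mol and +7.0 kcal/mol; this step, one of those counted, lies inside that span. Given a further step of the class, add 5.6 kcal/mol to the value at B3LYP-D3(BJ)/def2-SVP, and the result estimates that step's reaction energy at ωB97M-V/def2-TZVP; 1.8 kcal/mol is the margin, that span's farthest reach from its median; that margin is on the change of level alone. Worked on this step, 10.8 kcal/mol plus 5.6 kcal/mol makes 16.4 kcal/mol; at ωB97M-V/def2-TZVP the calculation gives 17.6 kcal/mol, a gap of 1.2 kcal/mol, inside the margin.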